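`CC(C)C[CH2:2][C:6][N:4](C)C`

The bonds we have to deal with are H2-C6 and H2-C2, and we put them on the board in the step as drawn: `CC(C)C[CH2:2][C:6][N:4](C)C>>CC(C)C/[CH:2]=[CH:6]\[N:4](C)C`. H2-C6 forms and H2-C2 breaks, so H2 travels from C2 to the neighbouring carbon C6. As drawn, from left to right, this step is a 1,2-shift of hydrogen in a singlet carbene.

Let us read the left side slowly. C6 is bonded to C2 and N4 and carries no hydrogen, and N4 carries two methyl groups. C2 carries H2, a second hydrogen and the chain that ends in the branched carbon. On the right side C2-C6 rises to a double bond, and C6 now holds the former H2.

We ask two things about the saddle point between these structures. How high does it stand? And what becomes of that height as we move from one kind of energy to the next? We fix our convention now: the setting, unless another is named: electronic energy, ωB97M-V/def2-TZVP//B3LYP-D3(BJ)/def2-SVP, the gas phase, with a barrier measured from the reactant at its lowest located minimum.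

Our starting entry on the board is a barrier of 33.1 kcal/mol above the reactant at its lowest located minimum, in electronic energy at ωB97M-V/def2-TZVP//B3LYP-D3(BJ)/def2-SVP in the gas phase. Next we bring in the vibrations at their zero point, and we write down a barrier of 30.5 kcal/mol above the reactant at its lowest located minimum, in electronic energy with zero-point energy at ωB97M-V/def2-TZVP//B3LYP-D3(BJ)/def2-SVP in the gas phase. Enthalpy is the next entry, with a barrier of 30.4 kcal/mol above the reactant at its lowest located minimum, in enthalpy at ωB97M-V/def2-TZVP//B3LYP-D3(BJ)/def2-SVP in the gas phase. Free energy comes after that, and the board carries a barrier of 31.5 kcal/mol above the reactant at its lowest located minimum, in free energy (harmonic, 1 atm) at ωB97M-V/def2-TZVP//B3LYP-D3(BJ)/def2-SVP in the gas phase. Then we replace the treatment of the low modes, and we write a barrier of 30.8 kcal/mol above the reactant at its lowest located minimum, in free energy (low modes after Grimme, 1 atm) at ωB97M-V/def2-TZVP//B3LYP-D3(BJ)/def2-SVP in the gas phase.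

One choice is still open to us, the standard state. The standard state of a free energy tells us the fixed pressure or fixed concentration of each species to which that free energy refers, and for a dissolved species it is a stated concentration. On the concentration scale the calculation gives a barrier of 31.5 kcal/mol above the reactant at its lowest located minimum, in free energy (harmonic, 1 M) at ωB97M-V/def2-TZVP//B3LYP-D3(BJ)/def2-SVP in the gas phase. With the low modes treated as before, we have a barrier of 30.8 kcal/mol above the reactant at its lowest located minimum, in free energy (low modes after Grimme, 1 M) at ωB97M-V/def2-TZVP//B3LYP-D3(BJ)/def2-SVP in the gas phase.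

Now we follow H2 to the end of the path, at `CC(C)C/C=C\N(C)C`. The step has a reaction energy that comes to -28.3 kcal/mol between the minima at the two ends of the path, in electronic energy at ωB97M-V/def2-TZVP//B3LYP-D3(BJ)/def2-SVP in the gas phase. We also note a reaction energy that comes to -32.7 kcal/mol between the minima at the two ends of the path, in electronic energy at B3LYP-D3(BJ)/def2-SVP in the gas phase.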